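Bonds to sort out in `C[N:4](C)[CH2:1][C@@H:2](C)[O:3]O>>C[N:4](C)[C@@H:2](C)[CH2:1][O:3]O`: C2-N4 and C1-O3 have to be made, C2-O3 and C1-N4 have to be broken. The steps of one class all share one pattern of changing bonds between the same elements; in this step a carbon-nitrogen bond forms, a carbon-oxygen bond forms, a carbon-nitrogen bond breaks and a carbon-oxygen bond breaks; the members are steps that start from one molecule, taken from two public data sets and computed anew. Membership goes by the changing bonds and by which of them share an atom, not by what else the molecule bears; the largest member has 10 non-hydrogen atoms.

The reactant `C[C@H:2]([CH2:1][N:4](C)C)[O:3]O` is a hydroperoxide and a tertiary amine in one molecule, built on a chain of three carbons. The chain runs from a methyl group through C2 to C1. C2 is a stereocentre and bears that methyl group, one hydrogen, C1 and O3. O3 is the inner oxygen of the hydroperoxy group; the outer oxygen carries the hydrogen and has no bond to carbon. C1 is a methylene carbon between C2 and N4. N4 is a tertiary amine nitrogen with two methyl groups besides C1. Neither molecule carries a formal charge. At the saddle point the reacting atoms C1, N4, C2 and O3 form a ring of four atoms. The product `C[C@@H:2]([CH2:1][O:3]O)[N:4](C)C` has C2-N4 and C1-O3 as its new bonds: C2 now bears the dimethylamino group, and C1 now bears the hydroperoxy group.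

Counted from the minimum at the reactant end of the path: electronic energies, gas phase, geometries from B3LYP-D3(BJ)/def2-SVP throughout. This step's barrier reads 79.3 kcal/mol at B3LYP-D3(BJ)/def2-SVP and 75.1 kcal/mol at ωB97M-V/def2-TZVP, a move by -4.2 kcal/mol. That move has a median of +1.4 kcal/mol in its class (107 steps computed alike) and runs from -1.9 kcal/mol to +6.9 kcal/mol in eight of ten: this step lies under the lower end of that span. Here the allowance outweighs the class's median move, +1.4 kcal/mol; for a next step of this class computed alike, add the class's median to its barrier at B3LYP-D3(BJ)/def2-SVP and allow 5.5 kcal/mol either way for the barrier at ωB97M-V/def2-TZVP: the sum lay that near in eight of ten or more of the steps counted. Taken as it is, this step's barrier at B3LYP-D3(BJ)/def2-SVP misses the one at ωB97M-V/def2-TZVP by 4.2 kcal/mol; with the median added the sum reads 80.7 kcal/mol and misses by 5.6 kcal/mol: outside the allowance; for this one step adding the median widens the miss. This step is itself among the 107 steps counted.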